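I make rings for a living, so I start where the forecaster started. What the forecaster could see was the drawing and the list of bonds that change; what it could not see was any number from the calculation. The step as drawn runs `c1ccc([C:1]2=[C:8](c3ncco3)[CH2:9][C:3](=[O:7])[CH2:2]2)cc1>>[O+:7]#[C-:3].c1ccc([C:1](=[CH2:2])[C:8](c2ncco2)=[CH2:9])cc1`.

Read the left side. The ring has five members: C1, C8, C9, C3 and C2. C3 is the carbonyl carbon and carries O7. C2 and C9 are the two methylene carbons on either side of it. C1 and C8 share the ring double bond, with the phenyl group on C1 and the oxazole ring on C8. Now read the right side. C3 has left with O7 as carbon monoxide, and an open chain remains with C2 and C9 as its methylene ends. To get there, C2-C3 and C9-C3 break, C2-C1 and C8-C9 rise to double bonds, C3-O7 rises to a triple bond, and C1-C8 drops to a single bond.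

As drawn, from left to right, this step is a cheletropic loss of carbon monoxide from a cyclic ketone to a diene.

The forecaster argued that carbon monoxide would make a poor leaving fragment. The forecaster reasoned that the bond breaking would have to be paid for before the new conjugation gave anything back. The forecaster expected the phenyl group and the oxazole ring to help somewhat, because the growing diene would be conjugated with both. A slow step was expected all the same. For the shape of the saddle point, the forecaster expected both breaking bonds to be stretched well past their normal length. The forecaster expected much of the diene character to be in place by then, so the transition state should be on the late side. The two breaking bonds should be nearly equal. The forecaster expected C2-C3 to come out marginally longer, on the mistaken premise that the phenyl group should carry the incipient unpaired character slightly better than the oxazole ring; in fact, breaking C2-C3 leaves the phenyl group on the middle carbon of an allyl unit, where it cannot carry that character. On that premise, C9-C3 should stay a little tighter.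

Now to the calculation, which locates a saddle point with a single imaginary frequency of 491i cm-1. Across this path, along the path the bonds change in one stage. One convention covers the energies from here on: energies are given in free energy (harmonic, 1 atm) at ωB97M-V/def2-TZVP//B3LYP-D3(BJ)/def2-SVP in the gas phase, unless something else is named, and a barrier is counted from the reactant at its lowest located minimum.

How high is the climb? With the saddle point and the minima on both sides kept as optimised at B3LYP-D3(BJ)/def2-SVP, the barrier in free energy (harmonic, 1 atm) above the reactant at its lowest located minimum in the gas phase comes to 53.8 kcal/mol at B3LYP-D3(BJ)/def2-SVP, 52.7 kcal/mol at M06-2X/def2-TZVP, 61.1 kcal/mol at PBE0-D3(BJ)/def2-SVP, 57.8 kcal/mol at ωB97X-D/def2-TZVP and 54.4 kcal/mol at ωB97M-V/def2-TZVP. The blind forecast of 43.0 kcal/mol for the barrier in free energy (harmonic, 1 atm) above the reactant at its lowest located minimum at ωB97M-V/def2-TZVP//B3LYP-D3(BJ)/def2-SVP in the gas phase lies 11.4 kcal/mol under the calculated value. Between the two ends of the step lies a reaction energy of 12.0 kcal/mol in free energy (harmonic, 1 atm) between the separate, relaxed molecules of the two sides at ωB97M-V/def2-TZVP//B3LYP-D3(BJ)/def2-SVP in the gas phase.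

Next come the two ring bonds that break. The ring starts out with C2-C3 measuring 1.53 Å at the reactant end of the path and C9-C3 measuring 1.53 Å. The saddle point shows C2-C3 measuring 2.18 Å at the transition state. The forecast of 2.17 Å for C2-C3 is 0.01 Å shorter than the calculated value and counts as a hit. On the oxazole side of the carbonyl carbon, the optimised structure has C9-C3 measuring 2.09 Å. The forecast of 2.13 Å for C9-C3 is 0.04 Å longer than the calculated value and counts as a hit. Set side by side, C9-C3 at the transition state, 2.09 Å, is shorter than C2-C3, 2.18 Å. The motion over the pass divides up as well: C2-C3 makes up 42% of the stretching of the two breaking bonds in the imaginary mode, and C9-C3 makes up 58% of the stretching of the two breaking bonds in the imaginary mode.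

Lengths tell me where the atoms sit, and bond orders tell me what has happened to the bonding. Here the charges are IAO charges and the bond orders are of Wiberg's kind, in the IAO basis, at B3LYP-D3(BJ)/def2-SVP. The two ring bonds at the carbonyl carbon stand with C2-C3 with a bond order of 0.36 at the transition state and C9-C3 with a bond order of 0.43. The four carbons of the emerging chain show C2-C1 with a bond order of 1.44, C8-C9 with a bond order of 1.37 and C1-C8 with a bond order of 1.30. The departing fragment has C3-O7 with a bond order of 2.26. Its carbon carries 0.39 e on C3 at the reactant end of the path, and 0.21 e on C3 at the transition state.

How far along is the step at the saddle point? C2-C3 has covered 63% of the way to its product bond order, and C9-C3 has covered 56% of the way to its product bond order. On average the two breaking bonds stand at 59% of their change in bond order. The blind forecast that the transition state would be late does not hold: this is a central transition state.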